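`C[C:2]1=[C:7](O)C[N:8]=[CH:9]1`

Which bonds have to be made and broken among C7, N8, C9 and C2 in `C[C:2]1=[C:7](O)C[N:8]=[CH:9]1>>C[C:2]1=[CH:9][N:8]2C[C:7]21O`?

A carbon-nitrogen bond forms, a carbon-carbon single bond becomes a double bond, a carbon-carbon double bond becomes a single bond and a carbon-nitrogen double bond becomes a single bond: this pattern the step shares with the other members of its class, steps that start from one molecule, all from a public data set, all recomputed at one level. The sorting looks at the changing bonds and at which of them share an atom, at nothing beyond in the molecule; the members hold up to 9 non-hydrogen atoms.

What is the starting molecule? It is a single five-membered ring of four carbons and one nitrogen. C2 carries a methyl group and a double bond to C7, and C7 carries a hydroxyl group. A methylene carbon links C7 to N8. N8 has a double bond to C9, and C9 bears one hydrogen and a single bond to C2.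

Which atoms does the new bond join? C7 and N8 stand on either side of the methylene carbon, and C7-N8 forms between them.

What becomes of the double bonds? C7-C2 drops to a single bond. C9-N8 drops to a single bond. C2-C9 rises to a double bond.

What is new in the product? It holds a three-membered ring and a four-membered ring that share one bond, the new one. The three-membered ring consists of N8, C7 and the methylene carbon; the four-membered ring consists of N8, C7, C2 and C9. C7 now bears the hydroxyl group, the methylene carbon, C2 and N8, all by single bonds, and N8 bears three single bonds.

The two barriers are taken from the minimum at the reactant end of the path; one level serves throughout, B3LYP-D3(BJ)/def2-SVP in the gas phase, for geometries and harmonic frequencies too; in this class one molecule passes through the saddle point. No vibration is ever at rest; what all of them keep at absolute zero is the zero-point energy, and its change enters the barrier. This step's barrier goes from 71.4 kcal/mol in electronic energy to 69.7 kcal/mol with zero-point energy: by -1.7 kcal/mol. -1.3 kcal/mol is the median correction over 212 of the class's steps, and -2.0 kcal/mol to -0.8 kcal/mol holds four in five of them; the step told here lies inside that range. An estimate for a further step of the class: its electronic barrier with 1.3 kcal/mol taken off, give or take 0.7 kcal/mol; at least four counted steps in five bear that out. Here: 71.4 kcal/mol less 1.3 kcal/mol leaves 70.1 kcal/mol, against 69.7 kcal/mol computed: 0.4 kcal/mol apart, inside the margin.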